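In the diene `C/[CH:5]=[CH:4]/[CH:9]=[CH:1]/OC(C)=O` an acetoxy group sits on C1 and a methyl group on C5, with C9 and C4 between them. In the alkene `[CH2:6]=[CH:8]C(N)=O` the primary amide group sits on C8, and C6 is a bare methylene end. C5-C6 forms and C1-C8 forms, so a cyclohexene ring closes. At the saddle point the reacting atoms form a ring of six atoms, in the exo shape with the amide carbonyl group s-cis to the C6-C8 double bond.

The forecaster reasoned that the acetoxy oxygen makes the diene a good electronic partner for the amide-bearing alkene. It reasoned that the exo approach should cost something, that the s-cis amide should add hardly anything, and that the methyl group on C5 should matter only slightly. From this one would expect a barrier in the middle of the range for activated cycloadditions. For the reaction energy, the forecaster argued that two pi bonds would be traded for two sigma bonds, and it thought that the substituents and the lost conjugation of the acetoxy diene should take away some of the energy released.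

A convention comes before any energy: the level is ωB97M-V/def2-TZVP//B3LYP-D3(BJ)/def2-SVP in the gas phase and the energies are given in electronic energy, unless something else is named; a barrier is counted from the separated molecules. The saddle point has a barrier in electronic energy above the separated molecules at ωB97M-V/def2-TZVP//B3LYP-D3(BJ)/def2-SVP in the gas phase that comes to 17.3 kcal/mol. The blind forecast of 16.0 kcal/mol for the barrier in electronic energy above the separated molecules at ωB97M-V/def2-TZVP//B3LYP-D3(BJ)/def2-SVP in the gas phase was 1.3 kcal/mol too low, which counts as a hit. For the product `CC(=O)O[C@H]1C=C[C@@H](C)C[C@@H]1C(N)=O`, the blind forecast of -35.0 kcal/mol for the reaction energy in electronic energy between the separate, relaxed molecules of the two sides at ωB97M-V/def2-TZVP//B3LYP-D3(BJ)/def2-SVP in the gas phase was 13.8 kcal/mol too high.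

The same saddle point can be quoted in other kinds of energy. With vibrational terms included there is a barrier in electronic energy with zero-point energy above the separated molecules at ωB97M-V/def2-TZVP//B3LYP-D3(BJ)/def2-SVP in the gas phase that comes to 19.5 kcal/mol, and then a barrier in enthalpy above the separated molecules at ωB97M-V/def2-TZVP//B3LYP-D3(BJ)/def2-SVP in the gas phase that comes to 18.5 kcal/mol. The next kind is a barrier in free energy (harmonic, 1 atm) above the separated molecules at ωB97M-V/def2-TZVP//B3LYP-D3(BJ)/def2-SVP in the gas phase that comes to 33.7 kcal/mol. In the treatment of low modes after Grimme, the entropy of each vibration lies between that of a harmonic oscillator and that of a free rotor, the softer vibrations lying closer to the rotor, while zero-point energy and enthalpy stay harmonic. With it the calculation has a barrier in free energy (low modes after Grimme, 1 atm) above the separated molecules at ωB97M-V/def2-TZVP//B3LYP-D3(BJ)/def2-SVP in the gas phase that comes to 34.0 kcal/mol. Changing the standard state leaves a barrier in free energy (harmonic, 1 M) above the separated molecules at ωB97M-V/def2-TZVP//B3LYP-D3(BJ)/def2-SVP in the gas phase that comes to 31.8 kcal/mol.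

Next comes the level of theory: keeping the structures of the saddle point and of the minima on both sides as B3LYP-D3(BJ)/def2-SVP gave them, the barrier in electronic energy above the separated molecules in the gas phase is 10.3 kcal/mol at B3LYP-D3(BJ)/def2-SVP, 15.2 kcal/mol at B3LYP-D3(BJ)/def2-TZVP, 16.4 kcal/mol at M06-2X/def2-TZVP, 14.4 kcal/mol at ωB97X-D/def2-SVP and 17.3 kcal/mol at ωB97M-V/def2-TZVP. As for a surrounding medium, going from the gas phase to the SMD (solvation model based on density) continuum model of toluene at B3LYP-D3(BJ)/def2-SVP, in electronic energy, raises the barrier, counted from the separated molecules, by 1.5 kcal/mol, and going from the gas phase to the SMD (solvation model based on density) continuum model of acetonitrile at B3LYP-D3(BJ)/def2-SVP, in electronic energy, raises the barrier, counted from the separated molecules, by 2.3 kcal/mol.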